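As drawn in `c1ccc([C:7]#[N+:6][CH2-:1])cc1.C1COC([C:8]#[CH:3])O1>>c1ccc([C:7]2=[N:6][CH2:1][CH:3]=[C:8]2C2OCCO2)cc1`, a phenyl group sits on C7, N6 links C7 to the methylene end C1, and N6 and C1 bear formal positive and negative charges. In `C1COC([C:8]#[CH:3])O1`, a triple bond joins C8 to C3; C3 carries hydrogen, and C8 carries the 1,3-dioxolan-2-yl group, whose ring carbon holds two oxygens and stands directly on C8. Two bonds form, C7-C8 and C1-C3. The second alkyne, `COC(=O)C[C:8]#[CH:3]`, carries the (methoxycarbonyl)methyl group on C8 in place of the 1,3-dioxolan-2-yl group, with a methylene between C8 and the ester. The one change therefore sits on an atom that gains a bond.

The forecaster assumed that the alkyne would act as the acceptor partner. The ester group should reach the triple bond weakly through its methylene. The carbon with two oxygens, standing on C8 itself, should pull harder on the triple bond and make a better acceptor. The forecaster judged that this pull would outweigh any cost of placing that carbon beside the forming C7-C8 bond. The forecaster expected the 1,3-dioxolan-2-yl member to have the lower barrier, and it guessed a value for the gap between the two.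

What follows is electronic energy at ωB97M-V/def2-TZVP on geometries from B3LYP-D3(BJ)/def2-SVP in the gas phase, with each barrier counted from the complex of the two partners, wherever nothing else is named. Concerning the order of the two members, the blind forecast that the 1,3-dioxolan-2-yl member would have the lower barrier holds: the barrier in electronic energy above the complex of the two partners at ωB97M-V/def2-TZVP//B3LYP-D3(BJ)/def2-SVP in the gas phase for the (methoxycarbonyl)methyl member, 13.6 kcal/mol, is higher than that for the 1,3-dioxolan-2-yl member, 7.8 kcal/mol. The blind forecast of 1.2 kcal/mol for the gap by which the 1,3-dioxolan-2-yl member would lie below the other, both barriers taken in electronic energy above the complex of the two partners at ωB97M-V/def2-TZVP//B3LYP-D3(BJ)/def2-SVP in the gas phase, came out 4.6 kcal/mol too small. In the calculation, the barrier in electronic energy above the complex of the two partners at ωB97M-V/def2-TZVP//B3LYP-D3(BJ)/def2-SVP in the gas phase of the 1,3-dioxolan-2-yl member lies 5.8 kcal/mol below that of the (methoxycarbonyl)methyl member.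

The transition states come next, and by bond order is meant the Wiberg bond order in the IAO basis, by charge the IAO charge, at B3LYP-D3(BJ)/def2-SVP. The group stands on C8, and the bond to ask about now is C7-C8, with C1-C3 at the other alkyne carbon. In the optimised structures, C7-C8 at the transition state of the (methoxycarbonyl)methyl member, 2.44 Å, and C1-C3, 2.46 Å, are about the same. For the other alkyne, C7-C8 at the transition state of the 1,3-dioxolan-2-yl member, 2.47 Å, and C1-C3, 2.48 Å, are about the same. On the progress of the two bonds, C1-C3 and C7-C8 are about equally far along at the transition state of the (methoxycarbonyl)methyl member. Likewise, C1-C3 and C7-C8 are about equally far along at the transition state of the 1,3-dioxolan-2-yl member. On the position along the path, the transition state is early in both members. Set side by side, the two members are about the same in the C7-C8 distance, the C1-C3 distance, the charge on C7, the charge on C1 and the charge on C3, all at the transition state. The substituted carbon itself differs: the charge on C8 at the transition state of the 1,3-dioxolan-2-yl member, -0.10 e, is more negative than that at the transition state of the (methoxycarbonyl)methyl member, -0.04 e. At the product end of the path, the reaction energy in electronic energy between the minima at the two ends of the path at ωB97M-V/def2-TZVP//B3LYP-D3(BJ)/def2-SVP in the gas phase for the (methoxycarbonyl)methyl member, -89.1 kcal/mol, is higher than that for the 1,3-dioxolan-2-yl member, -95.1 kcal/mol.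

A second reading comes from the method that supplied the geometries, where the calculation shows a 6.3 kcal/mol barrier in electronic energy above the complex of the two partners at B3LYP-D3(BJ)/def2-SVP in the gas phase for the 1,3-dioxolan-2-yl member. Beside it stands a 12.0 kcal/mol barrier in electronic energy above the complex of the two partners at B3LYP-D3(BJ)/def2-SVP in the gas phase for the (methoxycarbonyl)methyl member.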